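Question: for the fragmentation of `CC[C@H](N)C(C)=O` into `C/C=C\N` and `CC=O`, how high is the barrier, where does the transferred hydrogen stand at the saddle point, and how do the estimates made from the structures alone compare with the calculation?

The forecaster could see the drawn structures, the list of bonds that change, the method and the medium. It could see no energy, no distance and no bond order. The labelled reaction is `C[C:4](=O)[C@@H:6](N)[CH2:1]C>>C/[CH:1]=[CH:6]\N.C[CH:4]=O`. In the reactant, C6 carries the amino group and is bonded both to the carbonyl carbon C4 and to C1, and C1 carries a methyl group and H1. Between reactant and products, C1-H1 breaks, C4-H1 forms and C6-C4 breaks, and C6-C1 rises to a double bond. The reacting atoms C1, C6, C4 and H1 form a ring of four atoms at the transition state.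

The forecaster reasoned that a hydrogen shift through a ring of four atoms should be costly, since the hydrogen would have to bridge two carbons while the carbon frame rearranges. It expected the substituents to soften this. The forecaster thought that the amino group on C6 would donate into the developing double bond and would ease the breaking of C6-C4. The forecaster argued that the carbonyl group should make C4 a good acceptor for a hydrogen with some hydride character. The methyl group on C1 was expected to help as H1 departs. From an unactivated shift of this kind as its reference, the forecaster concluded that these effects should bring the barrier down. For the geometry, the forecaster judged that the splitting should cost energy, and it expected the hydrogen to stand roughly between its two carbons. It expected a central transition state, with C1-H1 stretched and C4-H1 still long, and it guessed that the hydrogen would stand closer to C1 than to C4.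

Now the calculation, with the geometry of the saddle point to begin with. The calculation gives C4-H1 at 1.23 Å and C1-H1 at 1.63 Å and C6-C4 at 1.72 Å at the transition state. For the two bonds to hydrogen, C4-H1 at the transition state, 1.23 Å, is shorter than C1-H1, 1.63 Å. A word on terms is needed here: by bond order is meant the Wiberg bond order in the IAO basis, by charge the IAO charge, at B3LYP-D3(BJ)/def2-SVP on the data set's geometries. On how far each bond to hydrogen has come: C4-H1 stands at 69% of its change in bond order at the transition state, and C1-H1 stands at 74% of its change in bond order. For the carbon-carbon bond, C6-C4 stands at 29% of its change in bond order. Set against that bond, at the transition state, C4-H1 is further along than C6-C4, and at the transition state, C1-H1 is further along than C6-C4. Over the whole ring, the three forming and breaking bonds have made 57% of their change in bond order on average at the transition state, and the calculation gives a synchronicity of 0.75 at the transition state. For the fourth bond of the ring the calculation gives a C6-C1 bond order of 1.10 at the transition state.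

The energies need their convention: what follows is electronic energy at B3LYP-D3/TZVP in the gas phase wherever nothing else is named, with each barrier counted from the reactant as the data set optimised it on its own. The energies are the RGD1 data set's own, at B3LYP-D3/TZVP; the set assigned the saddle point to this reaction with a trained classifier and reports no path followed from it at a DFT level; bond orders and charges are ours, at B3LYP-D3(BJ)/def2-SVP on the data set's geometries. The calculation gives a barrier of 71.6 kcal/mol in electronic energy at B3LYP-D3/TZVP in the gas phase (above the reactant as the data set optimised it on its own). For the two sides it gives a reaction energy of 22.5 kcal/mol in electronic energy at B3LYP-D3/TZVP in the gas phase (between the molecules of the two sides, each as the data set optimised it on its own). The back reaction has a reverse barrier of 49.1 kcal/mol in electronic energy at B3LYP-D3/TZVP in the gas phase (above the separate products, each as the data set optimised it on its own).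

The verdicts come item by item. On the barrier: the blind forecast of 62.0 kcal/mol for the barrier in electronic energy at B3LYP-D3/TZVP in the gas phase (above the reactant as the data set optimised it on its own) came out 9.6 kcal/mol too low. On the look of the saddle point: the blind forecast that the transition state would be central holds: the transition state is central. On the forming bond: the blind forecast of 1.48 Å for C4-H1 at the transition state came out 0.25 Å too long. On the breaking bond to hydrogen: the forecast of 1.35 Å for C1-H1 came out 0.28 Å too short.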